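In `C/[N:1]=[CH:4]/[O:8][C:7](=O)C1CCC1>>C[N:1]([CH:4]=[O:8])[C:7](=O)C1CCC1`, the bond N1-C7 has to be made and the bond O8-C7 has to be broken. The step drawn here, read from left to right, is a Mumm rearrangement. The reactant is a single molecule. N1 carries a methyl group and a double bond to C4; C4 carries one hydrogen and O8; O8 links C4 to C7, the carbon of an acyl group that bears a carbonyl oxygen and a cyclobutyl group. N1 and C7 stand three bonds apart in this structure, along the chain through C4 and O8. The acyl group is bound to O8 on the left of the arrow and to N1 on the right. In the same step, C4-O8 rises to a double bond and C4-N1 drops to a single bond. The product is an imide: N1 now bears the methyl group, the acyl carbon C7 and C4, and C4 has become a formyl carbon with O8 as its carbonyl oxygen. The two barriers are taken from the reactant at its lowest located minimum; one level serves throughout, B3LYP-D3(BJ)/def2-SVP in the gas phase, for geometries and harmonic frequencies too; in this class one molecule passes through the saddle point. A barrier with zero-point energy is the electronic barrier plus the change in the energy that vibrations retain at absolute zero. This step has an electronic barrier of 19.1 kcal/mol; with zero-point energy it stands at 18.2 kcal/mol: a correction of -0.9 kcal/mol. 155 of this class's steps give a median correction of -0.8 kcal/mol; their middle four fifths span -1.1 kcal/mol to -0.6 kcal/mol; the step told here lies inside that range. The rule to carry over: electronic barrier less 0.8 kcal/mol gives the barrier with zero-point energy, within 0.3 kcal/mol for at least four in five counted steps. The rule's answer for this step is 18.3 kcal/mol, the calculated barrier 18.2 kcal/mol; they part by 0.1 kcal/mol: inside the margin.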